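`COC(=O)c1ccc(/[CH:7]=[CH:1]/[CH2:8][Se@:3](C)=[O:5])cc1`

Let us start with the drawing and go atom by atom. A benzene ring carries a methyl ester at one position and, opposite it, the alkene carbon C7. C7 is joined by a double bond to C1, and C1 is bonded to the methylene carbon C8. C8 is bonded to the selenium atom Se3, which also holds a methyl group and the oxygen O5, drawn with a double bond.

We write the step out: `COC(=O)c1ccc(/[CH:7]=[CH:1]/[CH2:8][Se@:3](C)=[O:5])cc1>>COC(=O)c1ccc([C@@H:7]([CH:1]=[CH2:8])[O:5][Se:3]C)cc1`. Across the arrow, C7-O5 forms and C8-Se3 breaks. C1-C8 rises to a double bond, while C7-C1 and Se3-O5 each drop to a single bond. On the right, C7 holds the benzene ring, O5 and C1, and selenium keeps its methyl group.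

The step drawn here, read from left to right, is a [2,3]-sigmatropic rearrangement of an allylic sulfoxide or selenoxide (the Mislow-Evans type).

At the saddle point the reacting atoms form a ring of five atoms. The saddle point and the minima on both sides are optimised at B3LYP-D3(BJ)/def2-SVP in gas phase, and every other level is a single point on those geometries. We have three questions for the board. How high is the saddle point at the level of its own geometry? What does each of the other levels give for it? And what reaction energy stands beside each one?

One convention for the board: what follows is electronic energy at B3LYP-D3(BJ)/def2-SVP in the gas phase wherever nothing else is named, with each barrier counted from the reactant at its lowest located minimum.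

We begin with the geometry's own level, where the calculation gives a barrier of 9.1 kcal/mol above the reactant at its lowest located minimum, in electronic energy at B3LYP-D3(BJ)/def2-SVP in the gas phase. Next on the board comes a barrier of 11.9 kcal/mol above the reactant at its lowest located minimum, in electronic energy at B3LYP-D3(BJ)/def2-TZVP//B3LYP-D3(BJ)/def2-SVP in the gas phase. We then write a second functional, with a barrier of 13.0 kcal/mol above the reactant at its lowest located minimum, in electronic energy at PBE0-D3(BJ)/def2-SVP//B3LYP-D3(BJ)/def2-SVP in the gas phase. Beside it we place a barrier of 15.9 kcal/mol above the reactant at its lowest located minimum, in electronic energy at PBE0-D3(BJ)/def2-TZVP//B3LYP-D3(BJ)/def2-SVP in the gas phase. A third functional brings a barrier of 18.5 kcal/mol above the reactant at its lowest located minimum, in electronic energy at M06-2X/def2-TZVP//B3LYP-D3(BJ)/def2-SVP in the gas phase. The fourth entry is a barrier of 19.7 kcal/mol above the reactant at its lowest located minimum, in electronic energy at ωB97X-D/def2-TZVP//B3LYP-D3(BJ)/def2-SVP in the gas phase.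

Now the reaction energies, in the same sequence. We open this column with a reaction energy of -13.7 kcal/mol between the reactant and the product, each at its lowest located minimum, in electronic energy at B3LYP-D3(BJ)/def2-SVP in the gas phase. Below it goes a reaction energy of -6.7 kcal/mol between the reactant and the product, each at its lowest located minimum, in electronic energy at B3LYP-D3(BJ)/def2-TZVP//B3LYP-D3(BJ)/def2-SVP in the gas phase. The next line carries a reaction energy of -12.7 kcal/mol between the reactant and the product, each at its lowest located minimum, in electronic energy at PBE0-D3(BJ)/def2-SVP//B3LYP-D3(BJ)/def2-SVP in the gas phase. Under that we note a reaction energy of -5.5 kcal/mol between the reactant and the product, each at its lowest located minimum, in electronic energy at PBE0-D3(BJ)/def2-TZVP//B3LYP-D3(BJ)/def2-SVP in the gas phase. Then comes a reaction energy of -11.3 kcal/mol between the reactant and the product, each at its lowest located minimum, in electronic energy at M06-2X/def2-TZVP//B3LYP-D3(BJ)/def2-SVP in the gas phase. The column closes with a reaction energy of -8.1 kcal/mol between the reactant and the product, each at its lowest located minimum, in electronic energy at ωB97X-D/def2-TZVP//B3LYP-D3(BJ)/def2-SVP in the gas phase.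

How far does each barrier stand from the one we began with? We go down the board once more, line by line. In electronic energy in the gas phase, the change from B3LYP-D3(BJ)/def2-SVP to B3LYP-D3(BJ)/def2-TZVP//B3LYP-D3(BJ)/def2-SVP raises the barrier, counted from the reactant at its lowest located minimum, by 2.8 kcal/mol. On the next line, in electronic energy in the gas phase, the change from B3LYP-D3(BJ)/def2-SVP to PBE0-D3(BJ)/def2-SVP//B3LYP-D3(BJ)/def2-SVP raises the barrier, counted from the reactant at its lowest located minimum, by 3.9 kcal/mol. Beneath that, in electronic energy in the gas phase, the change from B3LYP-D3(BJ)/def2-SVP to PBE0-D3(BJ)/def2-TZVP//B3LYP-D3(BJ)/def2-SVP raises the barrier, counted from the reactant at its lowest located minimum, by 6.8 kcal/mol. For the third functional, in electronic energy in the gas phase, the change from B3LYP-D3(BJ)/def2-SVP to M06-2X/def2-TZVP//B3LYP-D3(BJ)/def2-SVP raises the barrier, counted from the reactant at its lowest located minimum, by 9.4 kcal/mol. And on the final line, in electronic energy in the gas phase, the change from B3LYP-D3(BJ)/def2-SVP to ωB97X-D/def2-TZVP//B3LYP-D3(BJ)/def2-SVP raises the barrier, counted from the reactant at its lowest located minimum, by 10.6 kcal/mol.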